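`Cl/[CH:8]=[CH:7]/[CH:1]=[CH2:3].CC[C:5](C=O)=[CH2:2]`

Chlorine sits on C8, one end of the diene `Cl/[CH:8]=[CH:7]/[CH:1]=[CH2:3]`, and the other end, C3, is a methylene. The dienophile `CC[C:5](C=O)=[CH2:2]` carries a formyl group and an ethyl group, both on C5, and its other end, C2, is a methylene as well.

Which ends can meet? The paths called meta join C3 to C5 and C8 to C2, as in `Cl/[CH:8]=[CH:7]/[CH:1]=[CH2:3].CC[C:5](C=O)=[CH2:2]>>CC[C@@:5]1(C=O)[CH2:3][CH:1]=[CH:7][C@@H:8](Cl)[CH2:2]1`. The paths called ortho join C3 to C2 and C8 to C5, as in `Cl/[CH:8]=[CH:7]/[CH:1]=[CH2:3].CC[C:5](C=O)=[CH2:2]>>CC[C@:5]1(C=O)[C@H:8](Cl)[CH:7]=[CH:1][CH2:3][CH2:2]1`. Either way two bonds form and a ring of six atoms closes. C1-C7 rises to a double bond, C3-C1 drops to a single bond, C7-C8 drops to a single bond and C5-C2 drops to a single bond. Each pairing comes in two forms, named by the formyl group: in endo it points towards the diene's two inner carbons, and in exo away from them. That makes four paths from the same two molecules.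

What might one look for in these structures? The forecaster reasoned that the chlorine would act as a weak donor through its lone pairs. It reasoned that this would enlarge the frontier coefficient on C3 and make that end the nucleophilic lead. It expected the aldehyde to make C2 the electrophilic lead. The forecaster argued that the ortho paths would pair the two strongest coefficients in C3-C2. It judged that the meta paths would pair mismatched ends and that both should lie above the ortho paths. On exo against endo, the forecaster thought that the aldehyde would interact only weakly with the diene. It expected that the aldehyde would be pushed against the chlorine on C8 in the endo ortho arrangement. It expected that exo would edge out endo within each pairing. The forecaster judged that the barriers would rise from exo ortho through endo ortho and exo meta to endo meta.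

Unless something else is named, an energy here is an electronic energy at ωB97M-V/def2-TZVP on geometries from B3LYP-D3(BJ)/def2-SVP in the gas phase and a barrier is counted from the separated molecules. The blind forecast that the barriers would rise in the order the exo ortho path, the endo ortho path, the exo meta path and the endo meta path holds as far as the calculation tells them apart: in rising order of the barrier in electronic energy above the separated molecules at ωB97M-V/def2-TZVP//B3LYP-D3(BJ)/def2-SVP in the gas phase: the endo ortho path, 18.1 kcal/mol, and the exo ortho path, 18.7 kcal/mol, about the same; the endo meta path, 19.9 kcal/mol, and the exo meta path, 20.3 kcal/mol, about the same.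

What separates the paths of each pairing? Within the ortho pair, the barrier in electronic energy above the separated molecules at ωB97M-V/def2-TZVP//B3LYP-D3(BJ)/def2-SVP in the gas phase of the exo ortho path and that of the endo ortho path lie 0.6 kcal/mol apart, which counts as about the same. The endo ortho path and the exo ortho path lie too close to name a winner. Turning to the exo meta path, the barrier in electronic energy above the separated molecules at ωB97M-V/def2-TZVP//B3LYP-D3(BJ)/def2-SVP in the gas phase of the exo meta path lies 2.2 kcal/mol above that of the endo ortho path. The endo meta path gives a second gap: the barrier in electronic energy above the separated molecules at ωB97M-V/def2-TZVP//B3LYP-D3(BJ)/def2-SVP in the gas phase of the endo meta path lies 1.8 kcal/mol above that of the endo ortho path. Across the four paths the calculation shows a range of 2.2 kcal/mol between the lowest and the highest value of the barrier in electronic energy above the separated molecules at ωB97M-V/def2-TZVP//B3LYP-D3(BJ)/def2-SVP in the gas phase in the series.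

Now the new bonds at each transition state. By bond order is meant the Wiberg bond order in the IAO basis, at B3LYP-D3(BJ)/def2-SVP.

The two exo paths come next. C3-C5 has covered 26% of the way to its product bond order at the transition state of the exo meta path, and C8-C2 has covered 43% of the way to its product bond order. At the transition state of the exo meta path, C3-C5 is less advanced than C8-C2. With the other pairing, C3-C2 has covered 48% of the way to its product bond order at the transition state of the exo ortho path, and C8-C5 has covered 20% of the way to its product bond order. At the transition state of the exo ortho path, C8-C5 is less advanced than C3-C2.

The endo paths have the same two pairings. C3-C2 has covered 47% of the way to its product bond order at the transition state of the endo ortho path, and C8-C5 has covered 17% of the way to its product bond order. C3-C2 is further along than C8-C5 at the transition state of the endo ortho path. With the meta pairing, C3-C5 has covered 24% of the way to its product bond order at the transition state of the endo meta path, and C8-C2 has covered 44% of the way to its product bond order. C8-C2 is further along than C3-C5 at the transition state of the endo meta path.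

Where on the path do these saddle points stand? On average the two forming bonds stand at 32% of their change in bond order at the transition state of the endo ortho path, and on average the two forming bonds stand at 34% of their change in bond order at the transition state of the exo meta path. The transition state is early in all four paths. The balance between the two new bonds can be put on one scale: in rising order of the synchronicity at the transition state: the endo ortho path, 0.53; the exo ortho path, 0.59; the endo meta path, 0.72, and the exo meta path, 0.74, about the same.

What remains is the far side of each path, the closed rings such as `CC[C@]1(C=O)CCC=C[C@H]1Cl` and `CC[C@@]1(C=O)CC=C[C@H](Cl)C1`. For the products the calculation has a reaction energy on the exo meta path of -44.0 kcal/mol in electronic energy between the separate, relaxed molecules of the two sides at ωB97M-V/def2-TZVP//B3LYP-D3(BJ)/def2-SVP in the gas phase. Next comes a reaction energy on the exo ortho path of -43.2 kcal/mol in electronic energy between the separate, relaxed molecules of the two sides at ωB97M-V/def2-TZVP//B3LYP-D3(BJ)/def2-SVP in the gas phase. The endo side shows a reaction energy on the endo ortho path of -42.3 kcal/mol in electronic energy between the separate, relaxed molecules of the two sides at ωB97M-V/def2-TZVP//B3LYP-D3(BJ)/def2-SVP in the gas phase. Beside it stands a reaction energy on the endo meta path of -43.9 kcal/mol in electronic energy between the separate, relaxed molecules of the two sides at ωB97M-V/def2-TZVP//B3LYP-D3(BJ)/def2-SVP in the gas phase.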